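One bond has to be made and one has to be broken in `N#CCC/[C:7]([CH2:2]CC#N)=[O+:5]/[O-:1]>>N#CCC/[C:7](=[CH:2]\CC#N)[O:5][OH:1]`: H2-O1 forms and H2-C2 breaks.

As drawn, from left to right, this step is a 1,4-shift of a hydrogen from the syn alkyl group of a carbonyl oxide to its end oxygen.

In the reactant, C7 carries two cyanoethyl chains and a double bond to O5. O5 bears a formal positive charge and a single bond to O1, the end oxygen, which bears a formal negative charge. C2 is the carbon of one chain that stands directly on C7, and H2 is one of its two hydrogens. C2 and O1 are linked through C7 and O5, and H2 moves between these two ends of the link.

The drawn product carries no formal charges. There O1 holds the former H2 and stays bonded to O5, and C7 keeps both of its carbon neighbours. C2-C7 rises to a double bond, and C7-O5 drops to a single bond. The other chain on C7 and both cyano groups are drawn alike on the two sides.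

The structures give the atoms that change partners. The cost of the change and the place of the transition state are open, and these come from the calculation. The level is B3LYP-D3(BJ)/def2-SVP in the gas phase and the energies are given in electronic energy, unless something else is named; a barrier is counted from the minimum at the reactant end of the path. Bond orders are Wiberg bond orders in the IAO basis and charges are IAO charges.

The atom to look at is H2, between C2 and O1. 4% into the stretch of the path in which the bonds change, the electronic energy at B3LYP-D3(BJ)/def2-SVP in the gas phase stands at 4.7 kcal/mol above the minimum at the reactant end of the path; H2-O1 is 1.88 Å long (bond order 0.07), H2-C2 is 1.12 Å long (0.84).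

Where does the transition state lie? The transition state lies at 35% of the stretch of the path in which the bonds change. Along the path the bonds change in one stage.

How far have the bond changes come at that saddle point? Judged by how far the bond changes have come at the transition state, 43% on average (under 40% early, over 60% late), the transition state is central; the per cent of the stretch says where it lies on the way, which is another measure.

How high does the saddle point stand? The calculation gives a 14.7 kcal/mol barrier in electronic energy above the minimum at the reactant end of the path at B3LYP-D3(BJ)/def2-SVP in the gas phase, beside a 14.4 kcal/mol barrier in electronic energy above the minimum at the reactant end of the path at ωB97M-V/def2-TZVP//B3LYP-D3(BJ)/def2-SVP in the gas phase.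

What has become of H2-O1 and H2-C2 beyond the saddle point? 76% into the stretch of the path in which the bonds change, the electronic energy at B3LYP-D3(BJ)/def2-SVP in the gas phase stands at 4.5 kcal/mol below the minimum at the reactant end of the path; H2-O1 is 0.99 Å long (bond order 0.77), H2-C2 is 1.83 Å long (0.08).

At 76% of that stretch the path is not yet at its end: the energy there lies 13.5 kcal/mol above the minimum at the product end of the path. The step has a reaction energy in electronic energy between the minima at the two ends of the path at B3LYP-D3(BJ)/def2-SVP in the gas phase that comes to -18.0 kcal/mol.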